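How high is the barrier for this step? Start with the drawing.

`c1ccc2c(c1)CCO[C@@H]2[C@@H]1Cc2ccccc2[C:6]1=[O:3].[RuH2:5]<-1<-2(<-[P](CC[NH:4]2CC[P]1(C)C)(C)C)<-[C-]#[O+]>>c1ccc2c(c1)CCO[C@@H]2[C@@H]1Cc2ccccc2[C@@H:6]1[O-:3].[RuH+:5]<-1<-2(<-[C-]#[O+])<-[P](C)(CC[NH:4]1CC[P]2(C)C)C`

The step is the shift of a hydride from a pincer complex of ruthenium to a carbonyl group, as far as the ion pair. An arrow in the drawing is a bond whose two electrons come from the ligand. A neural network potential named OrbMol v2 gave both energies and geometries. In the starting complex Ru5 holds carbon monoxide and an amine pincer with two dimethylphosphino arms. Ru5 also carries H5 and a further hydride, and N4 carries H4. The ketone is the other partner: O3 sits on C6, in a five-membered ring fused to a benzene ring, and the ring carbon beside C6 bears a six-membered oxygen ring fused to another benzene ring. At the start the two drawn molecules make up one complex. In the drawing C6-H5 forms while Ru5-H5 breaks.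

The forecaster saw the drawing, the kind of step, the method and a note on the starting form, but no number. The forecaster reasoned that H5 was strongly activated, as the other hydride, if it lay opposite, left Ru5-H5 long and weak, and the electron-rich phosphino arms and the amine pushed the same way, with the lone carbon monoxide only partly offsetting them. It noted that H4 could hydrogen-bond to O3 as charge built there, but judged that this help was already counted in the start. It expected C6, an aryl ketone carbon beside a bulky ring, to be somewhat less electrophilic and to add some strain, and it settled on a modest barrier. It reasoned that separating charge in the gas phase was costly, yet judged that the alkoxide, held near the cationic metal fragment by H4, left the ion pair only slightly above the start. It therefore expected a somewhat late saddle point, with H5 well on its way to C6 and Ru5-H5 only moderately stretched.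

OrbMol v2 imitates ωB97M-V/def2-TZVPD, and a small network taught at this level on similar steps corrected the electronic energies. Zero-point energy is not part of the electronic energies, and a hydrogen moves in this step. The zero is the starting form, in gas-phase electronic energy. The answer to the opening question is an 8.1 kcal/mol barrier. The start is one located arrangement of the partners, in one conformer, which need not be the lowest. For the barrier the guess was 10.0 kcal/mol, 1.9 kcal/mol too high. Counted from the start, the final form is 6.5 kcal/mol higher, which leaves a return barrier of 1.6 kcal/mol. The guess for end minus start, 4.0 kcal/mol, proved 2.5 kcal/mol too low. One barrier of the step, forward or back, lies near the method's error.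

On to the geometry. C6-H5 is 1.59 Å in the transition state, and Ru5-H5 is 1.75 Å at the saddle point. On C6-H5 in the transition state the forecaster said 1.60 Å, which is 0.01 Å too long, and the guess for Ru5-H5 in the transition state, 1.87 Å, came out 0.12 Å too long. O3-C6 is 1.25 Å in the transition state, and Ru5-N4 is 2.18 Å at the saddle. The angle Ru5-H5-C6 measures 144° in the transition state, and the angle N4-H4-O3 is 147° at the saddle point. Now the amine proton. At the saddle point O3···H4 measures 1.98 Å, and N4-H4 stands at 1.03 Å at the transition state. H4 stays on N4, and at the end it holds O3 in an ion pair, and its own move was not followed. The drawing omits it, but at the end H5 is still held by Ru5 as well. No bond lengths are given for the start and the end, as too few were checked.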